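The bonds to make and break can be read from `Clc1cccc([C:2]2=[CH:5][C@@H:4]([B:3]3OCCO3)[CH:8]=[CH:7]2)c1>>Clc1cccc([C:2]2=[CH:7][C@H:8]([B:3]3OCCO3)[CH:4]=[CH:5]2)c1`: B3-C8 has to be made and B3-C4 has to be broken. As drawn, from left to right, this step is a [1,5]-sigmatropic shift of a boryl group around a cyclopentadiene ring. The two sides of this step are mirror images of one molecule, which a drawing without stereo marks does not show: the step is degenerate.

The reactant is a cyclopentadiene with two substituents, and its five ring atoms run C2, C5, C4, C8, C7 and back to C2. C2 bears a meta-chlorophenyl group and no hydrogen, while C5, C7 and C8 each bear one hydrogen. C4 is the one saturated ring carbon: it bears one hydrogen and the boron atom B3, and it is a stereocentre. B3 belongs to a second five-membered ring, closed by two oxygen atoms and the two carbons of an ethylene bridge. B3 carries no formal charge. The ring double bonds of the reactant are C2-C5 and C8-C7, joined through the single bond C7-C2. C8, the carbon that takes up the boron, is a direct neighbour of C4.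

In the same step, C4-C5 rises to a double bond and C7-C2 rises to a double bond, while C8-C7 drops to a single bond and C2-C5 drops to a single bond. What is new in the product is the boron on C8, now the saturated ring carbon and a stereocentre with its one hydrogen, and C4 bears one hydrogen and no boron.

Counted from the reactant at its lowest located minimum: electronic energies, gas phase, geometries from B3LYP-D3(BJ)/def2-SVP throughout. Between M06-2X/def2-TZVP and ωB97M-V/def2-TZVP this step's barrier moves by +1.2 kcal/mol: from 12.2 kcal/mol to 13.4 kcal/mol. Over 92 steps of the class, computed alike, that change has a median of +0.9 kcal/mol; its middle eight tenths run from +0.1 kcal/mol to +1.4 kcal/mol: this step lies inside that span. For a next step computed alike expect the barrier at ωB97M-V/def2-TZVP within 0.8 kcal/mol of its barrier at M06-2X/def2-TZVP plus the class's median: in eight of ten cases or more a counted step stayed within the allowance. This step's own barriers, 12.2 kcal/mol at M06-2X/def2-TZVP and 13.4 kcal/mol at ωB97M-V/def2-TZVP, differ by 1.2 kcal/mol; the class's median added gives a sum of 13.1 kcal/mol, 0.3 kcal/mol away: within the allowance. None of the 92 steps counted is this step.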